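`CO[C:4](C)([NH2:1])[CH2:8]C.N=[C:7]=[CH2:6]`

If the group on C4 is a methoxy group in place of a methyl group, what happens to the barrier of this reaction with `[CH2:6]=[C:7]=N`?

Let us begin with the structures as drawn. In `C[CH2:8][C:4](C)([NH2:1])OC`, C4 carries the nitrogen N1, the ethyl group through its carbon C8, a methyl group and the methoxy group. In `C[CH2:8][C:4](C)(C)[NH2:1]`, a second methyl group stands where the methoxy group was. The partner has a central carbon C7 and a methylene end C6. Now follow the atoms: C6-H1 forms, C8-C7 forms, H1-N1 breaks and C8-C4 breaks. C4-N1 rises to a double bond, and C6-C7 drops to a single bond. At the transition state the reacting atoms form a ring of six atoms. The group that varies therefore sits directly on C4, an atom that gives up one bond and gains double-bond character in another.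

From the structures alone, the forecaster expected C4 to turn electron-poor on losing C8. It reasoned that a methyl group would offer that carbon only weak support. It reasoned that an oxygen lone pair of the methoxy group could donate directly into the developing empty orbital on C4. The forecaster concluded that the methoxy member would have the lower barrier, by a gap well outside the noise.

The level is ωB97M-V/def2-TZVP//B3LYP-D3(BJ)/def2-SVP in the gas phase and the energies are given in electronic energy, unless something else is named; a barrier is counted from the complex of the two partners. As to the direction of the effect, the blind forecast that the methoxy member would have the lower barrier does not hold: the barrier in electronic energy above the complex of the two partners at ωB97M-V/def2-TZVP//B3LYP-D3(BJ)/def2-SVP in the gas phase for the methyl member, 82.0 kcal/mol, is lower than that for the methoxy member, 83.9 kcal/mol. The blind forecast of 5.0 kcal/mol for the gap by which the methoxy member would lie below the other, both barriers taken in electronic energy above the complex of the two partners at ωB97M-V/def2-TZVP//B3LYP-D3(BJ)/def2-SVP in the gas phase, came out 6.9 kcal/mol too large. In the calculation, the barrier in electronic energy above the complex of the two partners at ωB97M-V/def2-TZVP//B3LYP-D3(BJ)/def2-SVP in the gas phase of the methoxy member lies 1.9 kcal/mol above that of the methyl member.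

Now take the two transition states bond by bond, beginning where the change was made. C8-C4 breaks at the very atom that carries the varied group. Bond orders are Wiberg bond orders in the IAO basis, at B3LYP-D3(BJ)/def2-SVP. For that bond, C8-C4 at the transition state of the methyl member, 2.41 Å, is longer than that bond at the transition state of the methoxy member, 2.31 Å. In terms of bond order, the share of its change in bond order that C8-C4 has made at the transition state of the methyl member, 65%, and that at the transition state of the methoxy member, 61%, are about the same.

Then comes the carbon C8 at its new partner. Here C8-C7 at the transition state of the methyl member, 2.10 Å, and that bond at the transition state of the methoxy member, 2.12 Å, are about the same. The bond order gives the same kind of comparison: the share of its change in bond order that C8-C7 has made at the transition state of the methyl member, 42%, and that at the transition state of the methoxy member, 40%, are about the same.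

Then comes the hydrogen H1, starting with the bond to nitrogen. Here N1-H1 at the transition state of the methyl member, 1.05 Å, and H1-N1 at the transition state of the methoxy member, 1.06 Å, are about the same. Its share of bond order reads the share of its change in bond order that N1-H1 has made at the transition state of the methyl member, 15%, and the share of its change in bond order that H1-N1 has made at the transition state of the methoxy member, 15%, are about the same. At the carbon that receives it, C6-H1 at the transition state of the methyl member, 1.93 Å, and that bond at the transition state of the methoxy member, 1.93 Å, are about the same. For that same bond, the share of its change in bond order that C6-H1 has made at the transition state of the methyl member, 10%, and that at the transition state of the methoxy member, 11%, are about the same.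

Each member can also be read on its own. C8-C4 is further along than C8-C7 at the transition state of the methyl member, and at the transition state of the methyl member, C8-C7 is further along than N1-H1. At the transition state of the methyl member, N1-H1 and C6-H1 are about equally far along. Turning to the methoxy member, C8-C4 is further along than C8-C7 at the transition state of the methoxy member, and at the transition state of the methoxy member, H1-N1 is less advanced than C8-C7. H1-N1 and C6-H1 are about equally far along at the transition state of the methoxy member.

Along the path, the transition state is early in both members. At its end, the reaction energy in electronic energy between the minima at the two ends of the path at ωB97M-V/def2-TZVP//B3LYP-D3(BJ)/def2-SVP in the gas phase for the methoxy member, -22.7 kcal/mol, is lower than that for the methyl member, -21.0 kcal/mol.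

And the C8-C4 distance at the transition state: how does it go with the barrier in this pair?

In this pair the lower barrier in electronic energy above the complex of the two partners at ωB97M-V/def2-TZVP//B3LYP-D3(BJ)/def2-SVP in the gas phase goes with the longer C8-C4 distance at the transition state.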